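How high is the barrier for this step, and how far does that number differ from one level of theory to the next?

Good question, and the place to begin is the drawing, with the groups on the reacting atoms: `CC(=O)/[C:6](C)=[S+:7]/[O-:3].FC[C:5]#[CH:2]>>CC(=O)[C@@:6]1(C)[S:7][O:3][C:5](CF)=[CH:2]1`. C6 carries a methyl group and an acetyl group, and it is doubly bonded to S7. S7 bears a formal positive charge, and O3, bonded to it, bears a formal negative charge. In the alkyne, C5 carries the fluoromethyl group, and C2, at the other end of the triple bond, carries a hydrogen. Now look at the right-hand side. C6 is joined to C2 and O3 is joined to C5, so two bonds form, and the product holds a ring of five atoms: C6, S7, O3, C5 and C2. C6-S7 drops to a single bond. C2 and C5 are joined by a double bond in the product.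

The step drawn here, read from left to right, is a 1,3-dipolar cycloaddition of a sulfine (a thiocarbonyl oxide) to an alkyne. This sulfine has two forms, and this step starts from the one with the larger group on carbon across from the oxygen; its barrier and reaction energy count from that form alone.

Now to the calculation. The saddle point and the minima on both sides were optimised at B3LYP-D3(BJ)/def2-SVP, and each other level here is a single point on those geometries. At the saddle point the reacting atoms form a ring of five atoms, and the carbonyl group on C6 is s-trans, with its oxygen on the side of its bond to C6 away from the double bond C6-S7. How high does this saddle point stand above the separated molecules at each level? What does each level give for the whole step? And how far does each single point lie from the geometry's own level?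

What follows is electronic energy at B3LYP-D3(BJ)/def2-SVP in the gas phase, with each barrier counted from the separated molecules, wherever nothing else is named. Start with the geometry's own level, which gives a barrier of 11.9 kcal/mol above the separated molecules, in electronic energy at B3LYP-D3(BJ)/def2-SVP in the gas phase. Now the single points, one after the other. The first is a barrier of 16.6 kcal/mol above the separated molecules, in electronic energy at ωB97X-D/def2-SVP//B3LYP-D3(BJ)/def2-SVP in the gas phase. The second is a barrier of 21.6 kcal/mol above the separated molecules, in electronic energy at ωB97M-V/def2-TZVP//B3LYP-D3(BJ)/def2-SVP in the gas phase.

Now the whole step, from one side of the arrow to the other. The geometry's own level gives a reaction energy of -62.4 kcal/mol between the separate, relaxed molecules of the two sides, in electronic energy at B3LYP-D3(BJ)/def2-SVP in the gas phase. The first single point gives a reaction energy of -67.9 kcal/mol between the separate, relaxed molecules of the two sides, in electronic energy at ωB97X-D/def2-SVP//B3LYP-D3(BJ)/def2-SVP in the gas phase. The second gives a reaction energy of -51.9 kcal/mol between the separate, relaxed molecules of the two sides, in electronic energy at ωB97M-V/def2-TZVP//B3LYP-D3(BJ)/def2-SVP in the gas phase.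

That leaves the shifts of the barrier, taken in the same order. For the first single point, in electronic energy in the gas phase, the change from B3LYP-D3(BJ)/def2-SVP to ωB97X-D/def2-SVP//B3LYP-D3(BJ)/def2-SVP raises the barrier, counted from the separated molecules, by 4.7 kcal/mol. For the second, in electronic energy in the gas phase, the change from B3LYP-D3(BJ)/def2-SVP to ωB97M-V/def2-TZVP//B3LYP-D3(BJ)/def2-SVP raises the barrier, counted from the separated molecules, by 9.7 kcal/mol.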